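`[CH2:5]=[S+:4][O-:9].C[C:3](C)=[CH:7]C(F)F`

In the alkene, two methyl groups sit on C3 and a difluoromethyl group sits on C7, next to one hydrogen. The other partner has a methylene end at C5, sulfur S4 in the middle and oxygen O9 at the far end, with a formal positive charge on S4 and a formal negative charge on O9. The reaction as drawn is `[CH2:5]=[S+:4][O-:9].C[C:3](C)=[CH:7]C(F)F>>C[C:3]1(C)[O:9][S:4][CH2:5][C@@H:7]1C(F)F`.

Which bonds must change? Two bonds form: C5-C7 and O9-C3. C5-S4 drops to a single bond, and C7-C3 drops to a single bond. The product holds a five-membered ring of O9, S4, C5, C7 and C3. The step drawn here, read from left to right, is a 1,3-dipolar cycloaddition of a sulfine (a thiocarbonyl oxide) to an alkene.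

Where do the structures come from? The saddle point and the minima on both sides were optimised at B3LYP-D3(BJ)/def2-SVP. At the saddle point the reacting atoms form a ring of five atoms, and the arrangement is endo. Every other level here is a single point on those geometries.

How high is the barrier on these structures, and what do the single points give for it? For all that comes, energies are given in electronic energy at B3LYP-D3(BJ)/def2-SVP in the gas phase, unless something else is named, and a barrier is counted from the separated molecules. The optimised structures give the step a barrier in electronic energy above the separated molecules at B3LYP-D3(BJ)/def2-SVP in the gas phase that comes to 4.9 kcal/mol. The single point with another basis set yields a barrier in electronic energy above the separated molecules at B3LYP-D3(BJ)/def2-TZVP//B3LYP-D3(BJ)/def2-SVP in the gas phase that comes to 13.9 kcal/mol. The single point with another functional yields a barrier in electronic energy above the separated molecules at ωB97X-D/def2-SVP//B3LYP-D3(BJ)/def2-SVP in the gas phase that comes to 10.3 kcal/mol.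

What becomes of the reaction energy? The optimised minima give the step a reaction energy in electronic energy between the separate, relaxed molecules of the two sides at B3LYP-D3(BJ)/def2-SVP in the gas phase that comes to -48.8 kcal/mol. The single point with another basis set yields a reaction energy in electronic energy between the separate, relaxed molecules of the two sides at B3LYP-D3(BJ)/def2-TZVP//B3LYP-D3(BJ)/def2-SVP in the gas phase that comes to -29.1 kcal/mol. The single point with another functional yields a reaction energy in electronic energy between the separate, relaxed molecules of the two sides at ωB97X-D/def2-SVP//B3LYP-D3(BJ)/def2-SVP in the gas phase that comes to -54.0 kcal/mol.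

How far does each barrier stand from the one at the geometry's own level? Taking the basis set first, going from B3LYP-D3(BJ)/def2-SVP to B3LYP-D3(BJ)/def2-TZVP//B3LYP-D3(BJ)/def2-SVP, in electronic energy in the gas phase, raises the barrier, counted from the separated molecules, by 9.0 kcal/mol. Taking the other functional next, going from B3LYP-D3(BJ)/def2-SVP to ωB97X-D/def2-SVP//B3LYP-D3(BJ)/def2-SVP, in electronic energy in the gas phase, raises the barrier, counted from the separated molecules, by 5.3 kcal/mol.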